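`CC(C)/[CH:4]=[S+:5]/[O-:1].CC(=O)OCC[C:7]#[CH:6]>>CC(=O)OCC[C:7]1=[CH:6][C@H:4](C(C)C)[S:5][O:1]1`

`CC(C)/[CH:4]=[S+:5]/[O-:1].CCOC(=O)C[C:7]#[CH:6]>>CCOC(=O)C[C:7]1=[CH:6][C@@H:4](C(C)C)[S:5][O:1]1`

Each of the two reactions drawn here, read from left to right, is a 1,3-dipolar cycloaddition of a sulfine (a thiocarbonyl oxide) to an alkyne.

The acetoxymethyl member and the ethoxycarbonyl member share one sulfine, `CC(C)/[CH:4]=[S+:5]/[O-:1]`. Its C4 carries a hydrogen and an isopropyl group and is double-bonded to S5, which bears a formal positive charge; S5 is singly bonded to O1, which bears a formal negative charge. Both partners are terminal alkynes: C6 carries a hydrogen, and C7 carries a methylene group. In both reactions two bonds form, C4-C6 and O1-C7, and no bond breaks outright. The triple bond C6-C7 becomes a double bond, C4-S5 drops to a single bond, and the formal charges on S5 and O1 disappear. The one group that is changed stands on the methylene attached to C7. In the acetoxymethyl member, this methylene carries an acetoxymethyl group, an acetate ester linked through its oxygen to a second methylene; in the ethoxycarbonyl member, it carries an ethoxycarbonyl group, an ethyl ester linked through its carbonyl carbon. The changed group therefore sits one atom away from C7, on an atom that is next to a reacting atom. Each product contains a ring of five atoms, O1, S5, C4, C6 and C7, with a double bond between C6 and C7; C4 bears the hydrogen and the isopropyl group as a stereocentre.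

Gaps of 1.0 kcal/mol or less are left uncalled; the barriers are told in electronic energy, all of them at B3LYP-D3(BJ)/def2-SVP; the geometries come from the gas phase for both media; the two barriers have one kind of zero: the separated molecules.

The barriers in the gas phase are 7.0 kcal/mol for the acetoxymethyl member and 7.2 kcal/mol for the ethoxycarbonyl member, a gap of 0.2 kcal/mol: too close to call.

The acetoxymethyl member's barrier stands at 9.5 kcal/mol and the ethoxycarbonyl member's at 10.6 kcal/mol in a conductor-like polarizable continuum model of acetonitrile; the acetoxymethyl member's is the lower by 1.1 kcal/mol.

The change from the gas phase to the conductor-like model of acetonitrile moves the acetoxymethyl member's barrier by +2.5 kcal/mol and the ethoxycarbonyl member's by +3.4 kcal/mol; the gap, the ethoxycarbonyl member's barrier less the acetoxymethyl member's, goes from +0.2 kcal/mol to +1.1 kcal/mol: a move of 0.9 kcal/mol.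

Among 562 counted pairs that 457 reactions of the class form, the sizes of the moves have these medians: 3.0 kcal/mol for a barrier, 0.4 kcal/mol for a gap; for eight of ten gaps the move is 1.0 kcal/mol or less; where the gap is called in the gas phase, in 276 pairs, the order holds in the conductor-like model of acetonitrile in 221, turns in 1 and is too close to call in 54; the count holds this pair too.

Where a further pair of the class comes in, the gap in the conductor-like model of acetonitrile is estimated as the gap in the gas phase, plus or minus 1.0 kcal/mol in eight cases of ten; the barriers themselves move at least twice as far: 3.0 kcal/mol in the median against 0.4 kcal/mol; how true the continuum model is lies outside these numbers.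

Here the gap moves by 0.9 kcal/mol and so lies within the 1.0 kcal/mol that eight of ten keep; in the gas phase the two are too close to call; in the conductor-like model of acetonitrile the acetoxymethyl member has the lower barrier.

How often such an estimate holds was counted on some computed cases of the class; for further cases it may hold less often.

A basis as small as def2-SVP describes oxidised sulfur poorly. On the same geometries the more reliable ωB97M-V/def2-TZVP gives gas-phase barriers of 19.9 kcal/mol for the acetoxymethyl member and 18.9 kcal/mol for the ethoxycarbonyl member. In acetonitrile, by the same solvent shifts as above, they become 22.4 kcal/mol for the acetoxymethyl member and 22.3 kcal/mol for the ethoxycarbonyl member, so there the two barriers are too close to rank.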